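The groups on the reacting atoms can be read straight off the drawing: `C[C:7](=[CH2:3])[CH2:2][S@@:1](C)=[N:9]C(=O)C#N>>C[C:7]([CH2:3][N:9](C(=O)C#N)[S:1]C)=[CH2:2]`. As drawn, from left to right, this step is a [2,3] rearrangement of an allyl sulfilimine to an N-allyl sulfenamide. On the reactant side, S1 carries a methyl group, the methylene carbon C2 and a doubly bound nitrogen, N9, and it is drawn with a defined configuration. N9 carries a carbonyl group, and the carbonyl carbon bears a cyano group. C2 is joined to C7, which bears a methyl group and is double-bonded to the methylene end C3. On the product side, N9 has three partners: the same carbonyl carbon, S1 and C3. S1 carries N9 and its methyl group, and the configuration drawn at sulfur is gone. The new bond is C3-N9, and C2-S1 breaks. C3-C7 drops to a single bond, and C7-C2 rises to a double bond. C2 is now the methylene end of the alkene, and C3 is a methylene carbon between C7 and N9. The link between sulfur and nitrogen is drawn double in the reactant and single in the product. By reaction energy is meant the difference between the reactant and the product, each at its lowest located minimum; the two levels differ in how the energy is computed, not in the structures: the geometries are those of B3LYP-D3(BJ)/def2-SVP; electronic energies in the gas phase are used throughout. This step's reaction energy reads -26.2 kcal/mol at B3LYP-D3(BJ)/def2-SVP and -18.0 kcal/mol at ωB97M-V/def2-TZVP: the reaction energy shifts by +8.2 kcal/mol. In this class, with 70 steps counted, the shift has its median at +6.8 kcal/mol; +5.8 kcal/mol to +8.2 kcal/mol holds eight of ten; among those counted, this step lies at the upper end of that span. For a further step of this class, add 6.8 kcal/mol to its reaction energy at B3LYP-D3(BJ)/def2-SVP to estimate the one at ωB97M-V/def2-TZVP, give or take 1.4 kcal/mol (how far that span reaches from its median); such a margin covers the move from one level to the other and says nothing of the error left at the second. For this step the rule yields -26.2 kcal/mol plus 6.8 kcal/mol, that is -19.4 kcal/mol, against -18.0 kcal/mol at ωB97M-V/def2-TZVP; the difference, 1.4 kcal/mol, is inside the margin; taken over unchanged, the value at B3LYP-D3(BJ)/def2-SVP would lie 8.2 kcal/mol from the one at ωB97M-V/def2-TZVP.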